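`O=C1CC[N+:5](=[CH2:4])[N-:3]1.COC[C:2]#[CH:9]>>COC[C:2]1=[CH:9][CH2:4][N:5]2CCC(=O)[N:3]21`

`O=C1CC[N+:5](=[CH2:4])[N-:3]1.Cl[C:2]#[CH:9]>>O=C1CC[N:5]2[CH2:4][CH:9]=[C:2](Cl)[N:3]12`

Each of the two reactions drawn here, read from left to right, is a 1,3-dipolar cycloaddition of an azomethine imine to an alkyne.

One change separates the methoxymethyl member from the chloro member: the group on C2 of the alkyne. In the methoxymethyl member, C2 carries a methylene carbon bearing a methoxy group; in the chloro member, C2 carries a chlorine atom directly. The other alkyne carbon, C9, has a hydrogen in both. The partner is the same azomethine imine in both: a five-membered ring with two adjacent nitrogens, a carbonyl carbon on N3, and two ring methylenes on the way round to N5. N5 is formally positive and double-bonded to an exocyclic methylene, C4; N3 is formally negative. Two bonds form in the same step, C4-C9 and N3-C2. Nothing breaks outright: C4-N5 drops to a single bond, and C9-C2 goes from triple to double. Note for later: the varied group sits directly on a reacting atom, with C2 at one end of the new bond to N3. Each product is a neutral bicycle. The original ring keeps its carbonyl, and a second five-membered ring, made of N3, C2, C9, C4 and N5, shares the bond between the two nitrogens with it.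

The numbers compared are electronic energies at B3LYP-D3(BJ)/def2-SVP; the zero of both barriers is the separated molecules; two barriers that lie 1.0 kcal/mol or less apart count as too close to call; each structure is the one optimised in the gas phase, with the solvent model added by a single-point calculation. For the methoxymethyl member the barrier in the gas phase is 2.7 kcal/mol, for the chloro member it is 5.9 kcal/mol: the two lie 3.2 kcal/mol apart, and the methoxymethyl member has the lower barrier. In a conductor-like polarizable continuum model of acetonitrile the barrier is 7.9 kcal/mol for the methoxymethyl member and 9.5 kcal/mol for the chloro member, a gap of 1.6 kcal/mol with the methoxymethyl member as the lower. Set against the gas phase, the conductor-like model of acetonitrile moves the methoxymethyl member's barrier by +5.2 kcal/mol and the chloro member's by +3.6 kcal/mol: the gap (the chloro member's barrier less the methoxymethyl member's) goes from +3.2 kcal/mol to +1.6 kcal/mol and so moves by 1.6 kcal/mol. Over 150 counted pairs, made of 171 reactions of this class, 3.3 kcal/mol is the median size of a barrier's move and 0.6 kcal/mol that of a gap's; eight of ten gaps move by 1.2 kcal/mol or less; of the 104 pairs whose gap is called in the gas phase, the order in the conductor-like model of acetonitrile is the same in 83, the reverse in none and too close to call in 21; this pair is one of those counted. Turning to a further pair of the class, what the gap is in the gas phase serves as the estimate in the conductor-like model of acetonitrile, and eight of ten stay within 1.2 kcal/mol of that; the barriers themselves move at least twice as far: 3.3 kcal/mol in the median against 0.6 kcal/mol; the 1.2 kcal/mol comes from the spread of the gaps' moves and says nothing of the error of the continuum model. Here the gap moves by 1.6 kcal/mol, which is beyond the allowance of 1.2 kcal/mol; the order of the two holds, with the methoxymethyl member the lower in the gas phase as in the conductor-like model of acetonitrile.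

How often such an estimate holds was counted on some computed cases of the class; for further cases it may hold less often.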